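Exam question: for the reaction `[H]/N=[C:4](/N)[N+:7](=[C:6](C)C)[CH-:9]C>>[H]/N=[C:4](/N)[CH:9](C)[N:7]=[C:6](C)C`, what course does the reaction take from the reactant end of the path to the product end, where does its transition state lie, and in what sequence do the bonds change?

C9-C4 is the new bond that has to be made, and C4-N7 is the bond that has to be broken. C9-N7 is drawn as a single bond and C6-N7 as a double bond on both sides of the arrow. In the reactant, N7 carries a formal positive charge and C9 a formal negative charge. N7 is bonded to three carbon atoms: C4, C6 and C9. C9 carries one hydrogen and a methyl group, and C6 carries two methyl groups. C4 carries a doubly bonded nitrogen with its hydrogen and an amino group, and both stay on C4. In the product both formal charges are gone, N7 is bonded to C6 and C9 only, and C9 is bonded to C4, N7, a methyl group and a hydrogen. C4 and C9 are both neighbours of N7 in the reactant, so the migrating carbon moves by one atom. The structures leave open how high the barrier to this move is and how the two bonds share it out.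

Two conventions apply to the path. Unless something else is named, an energy here is an electronic energy at B3LYP-D3(BJ)/def2-SVP in the gas phase, and a barrier is counted from the minimum at the reactant end of the path. Bond orders are Wiberg bond orders in the IAO basis and charges are IAO charges.

The bonds to watch in the calculation are C9-C4 and C4-N7: 24% into the stretch of the path in which the bonds change, the electronic energy at B3LYP-D3(BJ)/def2-SVP in the gas phase stands at 28.6 kcal/mol above the minimum at the reactant end of the path; C9-C4 is 1.98 Å long (bond order 0.34), C4-N7 is 1.50 Å long (0.81).

Where on this path does the transition state lie? The transition state lies at 30% of the stretch of the path in which the bonds change, and judged by how far the bond changes have come, the transition state is early.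

How high is that saddle point? The computed path has a barrier in electronic energy above the minimum at the reactant end of the path at B3LYP-D3(BJ)/def2-SVP in the gas phase that comes to 29.3 kcal/mol. Next to it stands a barrier in electronic energy above the minimum at the reactant end of the path at ωB97M-V/def2-TZVP//B3LYP-D3(BJ)/def2-SVP in the gas phase that comes to 28.5 kcal/mol.

Do C9-C4 and C4-N7 change together or one after the other? Along the path C4-N7 lags behind C9-C4. Here C9-C4 reaches half of its change at 32% of the stretch of the path in which the bonds change, and C4-N7 reaches half of its change at 56% of that stretch.

Then C4, N7 and C9 are the atoms to watch again: 99% into the stretch of the path in which the bonds change, the electronic energy at B3LYP-D3(BJ)/def2-SVP in the gas phase stands at 7.7 kcal/mol below the minimum at the reactant end of the path; C9-C4 is 1.56 Å long (bond order 0.91), C4-N7 is 2.09 Å long (0.07).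

At 99% of that stretch the path is not yet at its end: the energy there lies 31.6 kcal/mol above the minimum at the product end of the path. The calculation gives a -39.3 kcal/mol reaction energy in electronic energy between the minima at the two ends of the path at B3LYP-D3(BJ)/def2-SVP in the gas phase. B3LYP-D3(BJ)/def2-SVP puts this step's reaction energy too high: on the same geometries ωB97M-V/def2-TZVP gives -47.5 kcal/mol.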